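`[H]/N=C(/N)[C:6](=O)[C:3](=[O:5])[NH:7]N`

C3 is a carbonyl carbon: it carries the doubly bonded oxygen O5 and stands between C6 and N7. C6 is a second carbonyl carbon, whose other carbon neighbour belongs to an amidine group, and N7 bears one hydrogen and a terminal amino group. The step as drawn is `[H]/N=C(/N)[C:6](=O)[C:3](=[O:5])[NH:7]N>>[O+:5]#[C-:3].[H]/N=C(/N)[C:6](=O)[NH:7]N`.

The steps classed with this one are steps that start from one molecule, taken from a public data set and computed anew; they share one pattern of bonds with it: a carbon-nitrogen bond forms, a carbon-carbon bond breaks, a carbon-nitrogen bond breaks and a carbon-oxygen double bond becomes a triple bond. The class takes in which changing bonds share an atom and leaves out all else in a structure; in size the members go up to 10 non-hydrogen atoms.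

What is the starting molecule? It is an open-chain hydrazide with no ring, and its two carbonyl groups are adjacent.

Which bonds change? Two bonds at C3 break, C6-C3 and N7-C3. N7-C6 forms, and C3-O5 rises to a triple bond.

What ring belongs to the saddle point? Three of the four labelled atoms, C3, C6 and N7, form a ring there, and O5 lies outside it.

What comes out? Two molecules do. One is carbon monoxide, made up of C3 and O5 alone, with a formal negative charge on C3 and a formal positive charge on O5. The other is a hydrazide with the new N7-C6 bond, in which C6 now bears N7, its carbonyl oxygen and the amidine carbon.

Both barriers count from the minimum at the reactant end of the path, at B3LYP-D3(BJ)/def2-SVP in the gas phase, with geometries and harmonic frequencies of that level; in this class one molecule passes through the saddle point. To the electronic barrier is added the change in zero-point energy, the energy that a molecule's vibrations keep even at absolute zero. This step's barrier: 61.2 kcal/mol in electronic energy, 58.6 kcal/mol with zero-point energy; the correction is -2.6 kcal/mol. Four in five of 61 counted steps of the class show a correction from -3.6 kcal/mol to -2.3 kcal/mol, median -3.0 kcal/mol; this step's correction lies inside that range. For a further step of the class: its electronic barrier less 3.0 kcal/mol, margin 0.7 kcal/mol: enough in at least four of five counted steps. Here: 58.2 kcal/mol with the median correction, 58.6 kcal/mol by the calculation: 0.4 kcal/mol apart, inside the margin.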